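Look with me at what the forecaster saw: `c1(cccc2cc([c:4]([Cl:8])nc21)/C=N/NC(NC1CCCCC1)=S)C.c1ccc[n-:3]1>>C1CC(NC(=S)N/N=C/c2[c:4](-[n:3]3cccc3)nc3c(cccc3C)c2)CCC1.[Cl-:8]`. What came to its mind first? It expected a single concerted act at C4, with the pyrrolide coming in and the chloride leaving, and it pictured a transition state with both bonds partly made or broken.

The change drawn is an attack of an anion at an aromatic carbon that bears a halogen. Read the drawing yourself: C4 bears the chlorine and stands next to the ring nitrogen, and the negative charge of the five-membered ring is drawn on N3. On the right, C4-N3 forms and C4-Cl8 breaks.

What would you weigh next? The forecaster reasoned that the ring nitrogen should activate C4 strongly. It thought the neighbouring carbon-nitrogen double bond should add a further pull. The pyrrolide should be a poor nucleophile, because its charge would be spread through its ring. The forecaster concluded that the attack should be fairly advanced, so the forming C4-N3 bond should be short. It expected C4-Cl8 to be stretched, with the chloride's departure substantial but incomplete.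

And how high should the barrier be? The forecaster thought the anion would bind strongly to the acidic nitrogen-hydrogen groups of the thiourea. It reasoned that reaching C4 would cost some of that binding. It argued that those acidic hydrogens might give some help back. The forecaster concluded that the stronger binding and the weak nucleophile should raise the barrier.

Now put those expectations aside and turn to the calculation. The energies and structures come from OrbMol v2, which is a neural network potential. Values are gas-phase electronic energy, measured from the partners' complex.

What does the whole step release? Across it you read a reaction energy that comes to -34.4 kcal/mol from start to end of the path, with the products together as one complex. And the climb? The calculation returns a 10.8 kcal/mol barrier, and the blind guess of 17.0 kcal/mol for the barrier ended up 6.2 kcal/mol too high. A single conformer and arrangement of the partners was followed, and a lower one may exist.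

Now look inside the saddle point. Charges and Wiberg bond orders were computed with GFN2-xTB. Here you read a bond order of 0.33 for C4-N3 at the transition state and a bond order of 0.92 for C4-Cl8.

Where does the new bond stand? The optimised structures show C4-N3 of length 1.41 Å at the path's end. Next to it stands C4-N3 at 2.10 Å in the transition state, and the guess of 1.87 Å for C4-N3 was 0.23 Å too short.

Turn to the chlorine, where you find C4-Cl8 measuring 1.75 Å at the path's start. Next comes C4-Cl8 at 1.77 Å in the transition structure, and the guess of 2.05 Å for C4-Cl8 lay 0.28 Å too long. The potential was trained to match ωB97M-V/def2-TZVPD. A fit to DFT on like steps lowered the energy of the saddle point by three tenths of a kcal/mol.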